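Two bonds have to be made in `C1CC1[N+:1](=[CH2:4])[O-:8].N#Cc1cccc([C:7]#[CH:3])c1>>N#Cc1cccc([C:7]2=[CH:3][CH2:4][N:1](C3CC3)[O:8]2)c1`: C4-C3 and O8-C7. C4-N1 drops to a single bond, and C3-C7 drops to a double bond.

Look at the partners. In the nitrone, C4 is the methylene end of the carbon-nitrogen double bond, N1 carries the cyclopropyl group and a formal positive charge, and O8 carries the formal negative charge. In the alkyne, C3 is the end of the triple bond that bears hydrogen, and C7 is the end attached to the benzene ring, with the cyano group meta to it. Join C4 to C3 and O8 to C7, and the formal charges are gone. The product has a five-membered ring made of N1, O8, C7, C3 and C4, with the cyclopropyl group on N1 and the cyanophenyl group on C7.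

The step drawn here, read from left to right, is a 1,3-dipolar cycloaddition of a nitrone to an alkyne.

At the saddle point the reacting atoms form a ring of five atoms. That saddle point and the minima on both sides were optimised at B3LYP-D3(BJ)/def2-SVP. The energies at M06-2X/def2-TZVP and PBE0-D3(BJ)/def2-SVP are single points on those same structures.

Anyone who takes a barrier from a paper has plain questions to ask here. What does each of the other two levels do to the barrier of this one saddle point? How high is the barrier at each level? And what does the reaction energy come to?

What follows is electronic energy at B3LYP-D3(BJ)/def2-SVP in the gas phase, with each barrier counted from the separated molecules, wherever nothing else is named.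

Now the shifts. In the calculation, set against B3LYP-D3(BJ)/def2-SVP, M06-2X/def2-TZVP//B3LYP-D3(BJ)/def2-SVP raises the barrier, counted from the separated molecules, by 7.2 kcal/mol; both barriers are in electronic energy in the gas phase. On the other single point, set against B3LYP-D3(BJ)/def2-SVP, PBE0-D3(BJ)/def2-SVP//B3LYP-D3(BJ)/def2-SVP lowers the barrier, counted from the separated molecules, by 1.5 kcal/mol; both barriers are in electronic energy in the gas phase.

Now the barriers themselves. Level after level on the same structures (the saddle point and the minima on both sides, from B3LYP-D3(BJ)/def2-SVP), the barrier in electronic energy above the separated molecules in the gas phase reads 5.9 kcal/mol at B3LYP-D3(BJ)/def2-SVP, 13.1 kcal/mol at M06-2X/def2-TZVP and 4.4 kcal/mol at PBE0-D3(BJ)/def2-SVP.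

The last question concerns the two ends of the step, the separate partners and the ring product. The calculation gives a -51.9 kcal/mol reaction energy between the separate, relaxed molecules of the two sides, in electronic energy at B3LYP-D3(BJ)/def2-SVP in the gas phase. Next comes a -50.1 kcal/mol reaction energy between the separate, relaxed molecules of the two sides, in electronic energy at M06-2X/def2-TZVP//B3LYP-D3(BJ)/def2-SVP in the gas phase. The third entry is a -59.6 kcal/mol reaction energy between the separate, relaxed molecules of the two sides, in electronic energy at PBE0-D3(BJ)/def2-SVP//B3LYP-D3(BJ)/def2-SVP in the gas phase.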